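`CC(=O)OCC[S:4][O:7][CH2:6][C:3]#[CH:9]`

Five atoms make up the ring in which the bonds change, namely S4, O7, C6, C3 and C9, in the reaction `CC(=O)OCC[S:4][O:7][CH2:6][C:3]#[CH:9]>>CC(=O)OCC[S@:4]([CH:9]=[C:3]=[CH2:6])=[O:7]`. The starting molecule is an open chain with no ring in it. Its sulfur, S4, has two single bonds: one goes to O7, and the other goes to a methylene carbon of a two-carbon link, whose far end carries the oxygen of an acetate ester. O7 holds C6, a methylene group. C6 is joined to C3, the inner carbon of a carbon-carbon triple bond. The outer carbon of that triple bond, C9, is the end of the chain and carries one hydrogen. In the single step drawn, the alkyne end reaches over to the sulfur: C9-S4 forms, and C6-O7 breaks. In the same step, C3-C6 rises to a double bond, O7-S4 rises to a double bond, and C9-C3 goes from a triple to a double bond. In the product, S4 bears C9 and a doubly bonded O7, C3 stands between two double bonds, and C6 is a terminal methylene end.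

We have computed 38 reactions of this reaction's class ourselves and counted them into a card (the numbers of one class's reactions, counted together); as drawn, each of them is a [2,3]-sigmatropic rearrangement of a propargylic sulfenate to an allenyl sulfoxide; without exception they start from a prop-2-ynyl sulfenate whose sulfur stands on a CH2 group. All energies here are electronic, at ωB97M-V/def2-TZVP//B3LYP-D3(BJ)/def2-SVP in the gas phase, and a barrier is measured from the minimum at the reactant end of the path. With 23.1 kcal/mol as their median, eight of ten of the card's barriers fall between 22.3 kcal/mol and 24.0 kcal/mol. For a member left out, the estimate by the others' median lies 0.5 kcal/mol from its calculated barrier on the mean; it comes within two kcal/mol for 100% of the members. For this reaction the estimate, the median of the other members, is 23.1 kcal/mol. This reaction's own calculation finds a barrier of 24.1 kcal/mol. The range of eight in ten of the card's barriers has this one at its upper edge, within 0.1 kcal/mol of that end. The estimate came out 1.0 kcal/mol too low, a miss larger than the card's mean error of 0.5 kcal/mol. At the saddle point, for C9-S4 eight of ten of the card's reactions have 2.27 Å to 2.37 Å, the card estimates 2.31 Å, and the calculation gives 2.33 Å; for C6-O7 eight of ten of the card's reactions have 1.83 Å to 1.94 Å, the card estimates 1.87 Å, and the calculation gives 1.87 Å.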